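`C/[N:8]=[CH:1]/[O:2][C:5](=O)c1ccco1`

Bonds at stake: N8-C5 and O2-C5, in `C/[N:8]=[CH:1]/[O:2][C:5](=O)c1ccco1>>C[N:8]([CH:1]=[O:2])[C:5](=O)c1ccco1`.

As drawn, from left to right, this step is a Mumm rearrangement.

Left side first. The molecule has a chain of three heavy atoms at its core, N8, C1 and O2, with a double bond between N8 and C1 and a single bond from C1 to O2. N8 carries a methyl group. C1 carries one hydrogen. O2 is acylated: its bond runs to C5, the carbonyl carbon of a furoyl group, and the furan ring hangs on C5 through the ring carbon next to the ring oxygen.

Now the bond changes. N8-C5 forms, joining the nitrogen to the acyl carbon. O2-C5 breaks, and O2 has no acyl group left on it. C1-O2 rises to a double bond, and C1-N8 drops to a single bond.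

Right side. The product is a single molecule again, an isomer of the reactant, and it is an imide. N8 is now a neutral nitrogen bearing the methyl group and two carbonyl carbons. One is C5, in the furoyl group, and the other is C1, which with O2 and its hydrogen makes up a formyl group. Neither side carries a formal charge.

Throughout this class one molecule becomes another; both reaction energies are differences between the reactant and the product, each at its lowest located minimum, product side less reactant side; the geometries, the harmonic frequencies and the energies all come from one level, B3LYP-D3(BJ)/def2-SVP in the gas phase.

The electronic reaction energy of this step, -21.5 kcal/mol, becomes -20.6 kcal/mol with zero-point energy: the correction amounts to +0.9 kcal/mol.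

The correction is a change in zero-point energy, the energy that every vibration keeps even at absolute zero: as many molecules leave as entered, and what changes is how stiff the vibrations are.

Taking every class together, over 14,077 computed steps in which one molecule becomes another, none larger than 26 non-hydrogen atoms, the median correction is 0.0 kcal/mol, four in five from -0.9 kcal/mol to +1.8 kcal/mol; without a class to go by, the estimate is the electronic reaction energy itself, give or take 1.8 kcal/mol.

In this class by itself 147 steps are counted: a median correction of +0.9 kcal/mol, with four in five from +0.4 kcal/mol to +1.1 kcal/mol; the step told here stands inside that range.

The reaction energy with zero-point energy of a further step of this class is estimated by its electronic reaction energy plus 0.9 kcal/mol, the margin being 0.5 kcal/mol (how far that range reaches from its median); it is the correction's spread that the margin measures: how accurate the reaction energy is at this level is another matter.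

Here the rule by the count of molecules leaves -21.5 kcal/mol as it stands, and the calculation gives -20.6 kcal/mol: a gap of 0.9 kcal/mol, inside that rule's margin of 1.8 kcal/mol.

With the class's median, -21.5 kcal/mol plus 0.9 kcal/mol, the estimate for this step, -20.6 kcal/mol, meets the computed value to the tenth; on this step the class's rule is the closer of the two.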